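In `Fc1ccc([C:8](=[O:1])/[CH:9]=[CH:6]\[O:4][SiH3:7])cc1>>Fc1ccc(/[C:8]([O:1][SiH3:7])=[CH:9]/[CH:6]=[O:4])cc1` the forecaster pictured the silyl group passing between two oxygens across a conjugated three-carbon bridge. As drawn, O4 stands on C6, C6 is doubly bonded to C9, and C9 is attached to C8, which carries O1 and the fluorinated aryl ring. The O4-Si7 bond breaks and the O1-Si7 bond forms, while C6-O4 rises to a double bond, O1-C8 drops to a single bond, C8-C9 rises to a double bond and C9-C6 drops to a single bond.

As drawn, from left to right, this step is a 1,5-shift of a silyl group between the two oxygens of a silyl enol ether of a 1,3-dicarbonyl compound.

Bending the chain back on itself should bring O1 within reach of silicon. The forecaster pictured silicon as five-coordinate on its way across. The forecaster reasoned that silicon would accept such coordination readily, and that the barrier should stay beneath that of a comparable hydrogen shift. The forecaster assumed that a real cost would remain, because both silicon-oxygen bonds would have to stretch and the enone would have to adopt a flat cisoid shape. The forecaster judged the two ends to be nearly equivalent electronically. The forecaster argued that the aryl ketone on one side would be offset by the conjugated enol ether and aldehyde on the other. The fluorinated aryl group was thought to bias neither side. The forecaster expected a central transition state, and expected the two silicon-oxygen distances to be close to each other, each stretched beyond a normal single bond.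

Attention now turns to what the calculation shows, beginning with the saddle point that joins the two ends. The search arrives at a structure with a single imaginary frequency of 267i cm-1, and the path has a single stage.

The height of that saddle point is the next question. What follows is electronic energy at ωB97M-V/def2-TZVP on geometries from B3LYP-D3(BJ)/def2-SVP in the gas phase, with each barrier counted from the reactant at its lowest located minimum, wherever nothing else is named. On the geometries optimised at B3LYP-D3(BJ)/def2-SVP, the saddle point's and those of the minima on both sides, the barrier in electronic energy above the reactant at its lowest located minimum in the gas phase comes to 5.4 kcal/mol at B3LYP-D3(BJ)/def2-SVP, 4.2 kcal/mol at PBE0-D3(BJ)/def2-SVP, 7.2 kcal/mol at ωB97X-D/6-311+G(d,p), 6.2 kcal/mol at ωB97X-D/def2-TZVP and 5.7 kcal/mol at ωB97M-V/def2-TZVP. The blind forecast of 16.0 kcal/mol for the barrier in electronic energy above the reactant at its lowest located minimum at ωB97M-V/def2-TZVP//B3LYP-D3(BJ)/def2-SVP in the gas phase turned out 10.3 kcal/mol too high. The step as a whole carries a 1.5 kcal/mol reaction energy at ωB97M-V/def2-TZVP//B3LYP-D3(BJ)/def2-SVP in the gas phase, in electronic energy, between the reactant and the product, each at its lowest located minimum.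

Distances come next, beginning with the silicon bond that is lost. The path starts with O4-Si7 at 1.72 Å at the reactant end of the path and reaches O4-Si7 at 1.90 Å at the transition state. The forecast of 1.94 Å for O4-Si7 turned out 0.04 Å too long, which counts as a hit. On the receiving oxygen, the optimised structure has O1-Si7 at 1.90 Å. The forecast of 1.96 Å for O1-Si7 turned out 0.06 Å too long, which counts as a hit. Where the path stops, the same pair of atoms stands as O1-Si7 at 1.73 Å at the product end of the path.

The remaining question concerns the electronic character of the saddle point, and the terms need fixing: the charges are IAO charges and the bond orders are of Wiberg's kind, in the IAO basis, at B3LYP-D3(BJ)/def2-SVP. Along the bridge the calculation has C8-C9 with a bond order of 1.31 at the transition state and C9-C6 with a bond order of 1.41. The two carbon-oxygen bonds stand as C6-O4 with a bond order of 1.41 and O1-C8 with a bond order of 1.37. Around silicon the values are O1-Si7 with a bond order of 0.47 and O4-Si7 with a bond order of 0.48. Silicon itself appears as Si7 with a charge of 0.87 e at the reactant end of the path and Si7 with a charge of 0.85 e at the transition state. The oxygen that loses it appears as O4 with a charge of -0.51 e at the reactant end of the path and O4 with a charge of -0.45 e at the transition state. The oxygen that receives it appears as O1 with a charge of -0.45 e at the reactant end of the path and O1 with a charge of -0.47 e at the transition state.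

How far has each silicon-oxygen bond come? O1-Si7 stands at 61% of its change in bond order, while O4-Si7 stands at 40% of its change in bond order. The two forming and breaking bonds have made 50% of their change in bond order on average. The blind forecast that the transition state would be central holds: the transition state is central.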